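`C[C:7]([CH3:1])=[C:3](C)[N-:6][N+:8]#[C:10]c1ccccc1Cl`

The bond to make is H1-C10 and the bond to break is H1-C1, and the labelled reaction is `C[C:7]([CH3:1])=[C:3](C)[N-:6][N+:8]#[C:10]c1ccccc1Cl>>C[C:7](=[CH2:1])/[C:3](C)=[N:6]\[N:8]=[CH:10]\c1ccccc1Cl`. The step drawn here, read from left to right, is a [1,6] shift of hydrogen from a methyl group, cis to the dipole on the far carbon of the vinyl group, to the nitrile carbon of an N-vinyl nitrile imine, giving an azine. This shift is one of two rival steps of this nitrile imine, and this calculation does not show it to beat the other, ring closure to a 4H-pyrazole. On the left stands `C[C:7]([CH3:1])=[C:3](C)[N-:6][N+:8]#[C:10]c1ccccc1Cl`, a neutral molecule that carries two formal charges, plus on N8 and minus on N6. C10 is joined to N8 by a triple bond and bears no hydrogen on this side. The aryl group on C10 is a phenyl ring with a chlorine ortho to the point of attachment. C1 is a methyl carbon, H1 is one of its three hydrogens, and the C1-C7 bond is drawn single. The atoms C1, C7, C3, N6, N8 and C10 make a chain of six, with the carbon that loses H1 at one end and the carbon that takes it at the other. On the right stands `[CH2:1]=[C:7](C)/[C:3](C)=[N:6]\[N:8]=[CH:10]\c1ccccc1Cl`, drawn with no formal charges at all. C10 now bears the former H1, and C1 is a terminal methylene carbon with two hydrogens. C1-C7 rises to a double bond. C7-C3 drops to a single bond. C3-N6 rises to a double bond. N8-C10 changes from a triple bond to a double bond, and this double bond and C3-N6 are the two carbon-nitrogen double bonds of the azine. For both reaction energies the reactant side's energy is taken off the product side's: a difference between the reactant and the product, each at its lowest located minimum; everything here is at B3LYP-D3(BJ)/def2-SVP in the gas phase, the geometries and harmonic frequencies too; throughout this class one molecule becomes another. For this step the calculation gives a reaction energy of -19.8 kcal/mol in electronic energy and of -18.9 kcal/mol with zero-point energy: its correction is +0.9 kcal/mol. Zero-point energy is what vibrations hold even at absolute zero, and the correction is its change from the reactant side to the product side; as many molecules leave as entered, and what changes is how stiff the vibrations are. Taking every class together, over 17,607 computed steps in which one molecule becomes another, none larger than 26 non-hydrogen atoms, the corrections centre on a median of 0.0 kcal/mol, with four in five between -0.9 kcal/mol and +1.9 kcal/mol; for any such step of a class not counted here the rule by the count of molecules lets the electronic reaction energy stand as the estimate; margin 1.9 kcal/mol. In this one class 99 steps are counted: median correction +0.7 kcal/mol, four fifths of them between +0.3 kcal/mol and +1.0 kcal/mol; this step lies inside that range. To estimate the reaction energy with zero-point energy of a further step of this class, add 0.7 kcal/mol to its electronic reaction energy and allow a margin of 0.4 kcal/mol, that range's farthest reach from its median, which covers at least four in five of the counted steps; it is the correction's spread that the margin measures: how accurate the reaction energy is at this level is another matter; a class whose margin is over half of its median (0.4 kcal/mol on 0.7 kcal/mol) settles the correction's sign in four cases of five and leaves its size between +0.3 kcal/mol and +1.0 kcal/mol: the sign carries over, the amount does not. Worked on this step, the rule by the count of molecules keeps -19.8 kcal/mol; the calculation has -18.9 kcal/mol; the two lie 0.9 kcal/mol apart, inside the count's margin of 1.9 kcal/mol. Worked with the class's median, -19.8 kcal/mol plus 0.7 kcal/mol comes to -19.1 kcal/mol, which lies 0.2 kcal/mol from the computed -18.9 kcal/mol, inside the class's margin of 0.4 kcal/mol; of the two the class's rule lands nearer. This step's electronic reaction energy is better taken from ωB97M-V/def2-TZVP, which on the same geometries gives -28.4 kcal/mol.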